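Nothing here gets taken on trust, so start with what the drawing itself allows. In `N#Cc1cccc([C@@H:7]2[CH:8]=[CH:5][CH2:1][S:3]2(=O)=O)c1` a five-membered ring holds S3, which bears two oxygens, and the four carbons C7, C8, C5 and C1. C7 is bonded to S3 and carries a hydrogen and a benzene ring with a cyano group on it. C1 is a methylene end, also bonded to S3. C8 and C5 share the ring's double bond.

In this step C7-S3 breaks and C1-S3 breaks, C7-C8 rises to a double bond, C5-C1 rises to a double bond, and C8-C5 drops to a single bond. The diene `C=C/C=C\c1cccc(C#N)c1` stays behind and `O=S=O` leaves. What has to be known? How high is the barrier of this step, and how far does its number differ from level to level?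

The saddle point and the minima on both sides were optimised at B3LYP-D3(BJ)/def2-SVP, and each other level is a single point on those geometries. Barriers are counted from the reactant at its lowest located minimum; unless something else is named they are given in electronic energy, in the gas phase, at B3LYP-D3(BJ)/def2-SVP.

What does the dispersion term do on its own? At B3LYP-D3(BJ)/def2-SVP, in electronic energy, the D3(BJ) dispersion term moves the barrier, counted from the reactant at its lowest located minimum, by 0.8 kcal/mol, which counts as about the same. What does a change of basis set do? In the calculation, set against B3LYP-D3(BJ)/def2-SVP, B3LYP-D3(BJ)/def2-TZVP//B3LYP-D3(BJ)/def2-SVP raises the barrier, counted from the reactant at its lowest located minimum, by 5.2 kcal/mol, both in electronic energy in the gas phase. Two levels use another functional, so each needs its own question. What does the first of them do? Computed on the same structures, set against B3LYP-D3(BJ)/def2-SVP, M06-2X/6-31G(d)//B3LYP-D3(BJ)/def2-SVP raises the barrier, counted from the reactant at its lowest located minimum, by 10.4 kcal/mol, both in electronic energy in the gas phase. And its partner with the other basis set? Here, set against B3LYP-D3(BJ)/def2-SVP, M06-2X/6-311+G(d,p)//B3LYP-D3(BJ)/def2-SVP raises the barrier, counted from the reactant at its lowest located minimum, by 9.2 kcal/mol, both in electronic energy in the gas phase. One level remains to be asked about. For that one, set against B3LYP-D3(BJ)/def2-SVP, ωB97M-V/def2-TZVP//B3LYP-D3(BJ)/def2-SVP raises the barrier, counted from the reactant at its lowest located minimum, by 15.1 kcal/mol, both in electronic energy in the gas phase.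

Shifts are differences, and a sceptic also wants the barriers themselves. The starting point is a 19.4 kcal/mol barrier in electronic energy above the reactant at its lowest located minimum at B3LYP-D3(BJ)/def2-SVP in the gas phase. With the dispersion term left out, the calculation has a 20.2 kcal/mol barrier in electronic energy above the reactant at its lowest located minimum at B3LYP/def2-SVP//B3LYP-D3(BJ)/def2-SVP in the gas phase. Next in line stands a 24.6 kcal/mol barrier in electronic energy above the reactant at its lowest located minimum at B3LYP-D3(BJ)/def2-TZVP//B3LYP-D3(BJ)/def2-SVP in the gas phase. The pair with the other functional opens with a 29.8 kcal/mol barrier in electronic energy above the reactant at its lowest located minimum at M06-2X/6-31G(d)//B3LYP-D3(BJ)/def2-SVP in the gas phase. Its partner is a 28.6 kcal/mol barrier in electronic energy above the reactant at its lowest located minimum at M06-2X/6-311+G(d,p)//B3LYP-D3(BJ)/def2-SVP in the gas phase. The remaining level has a 34.5 kcal/mol barrier in electronic energy above the reactant at its lowest located minimum at ωB97M-V/def2-TZVP//B3LYP-D3(BJ)/def2-SVP in the gas phase.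

One question is left: how does the step stand from end to end, with the diene and `O=S=O` apart? The same order of levels serves again. The starting point here is a reaction energy of 6.1 kcal/mol in electronic energy between the separate, relaxed molecules of the two sides at B3LYP-D3(BJ)/def2-SVP in the gas phase. With the dispersion term left out, the calculation has a reaction energy of -2.6 kcal/mol in electronic energy between the separate, relaxed molecules of the two sides at B3LYP/def2-SVP//B3LYP-D3(BJ)/def2-SVP in the gas phase. Next stands a reaction energy of 9.9 kcal/mol in electronic energy between the separate, relaxed molecules of the two sides at B3LYP-D3(BJ)/def2-TZVP//B3LYP-D3(BJ)/def2-SVP in the gas phase. The pair with the other functional opens with a reaction energy of 13.4 kcal/mol in electronic energy between the separate, relaxed molecules of the two sides at M06-2X/6-31G(d)//B3LYP-D3(BJ)/def2-SVP in the gas phase. Its partner is a reaction energy of 11.9 kcal/mol in electronic energy between the separate, relaxed molecules of the two sides at M06-2X/6-311+G(d,p)//B3LYP-D3(BJ)/def2-SVP in the gas phase. The remaining level has a reaction energy of 15.6 kcal/mol in electronic energy between the separate, relaxed molecules of the two sides at ωB97M-V/def2-TZVP//B3LYP-D3(BJ)/def2-SVP in the gas phase.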